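`C[C:2]#[N+:3][N-:4][C:9](C1OCCO1)=[O:7]`

A methyl group sits on C2, and a dioxolane ring sits on C9, next to the carbonyl oxygen O7, in the step `C[C:2]#[N+:3][N-:4][C:9](C1OCCO1)=[O:7]>>C[c:2]1[n:3][n:4][c:9](C2OCCO2)[o:7]1`. The step drawn here, read from left to right, is a ring closure of an N-acyl nitrile imine to a 1,3,4-oxadiazole. The reactant is an open chain: C2 is triply bonded to N3, N3 is bonded to N4, N4 is bonded to the carbonyl carbon C9, and C9 is doubly bonded to O7. The chain carries a formal plus charge on N3 and a formal minus charge on N4. The dioxolane ring is attached through its carbon between the two ring oxygens, and that carbon also carries one hydrogen. Neither C2 nor C9 carries a hydrogen. The product is a five-membered ring with no formal charges, and the methyl group and the dioxolane ring are its two substituents. No bond breaks in the step. The new bond on the product side is C2-O7, which joins the two ends of the chain. C9-O7 drops to a single bond. In the drawing of the product with alternating bonds, N4-C9 rises to a double bond, and C2-N3 is a double bond in place of the triple bond of the reactant. Both levels are run on one set of geometries, from B3LYP-D3(BJ)/def2-SVP; the energies are electronic, in the gas phase; by reaction energy is meant the difference between the reactant and the product, each at its lowest located minimum. The reaction energy of this step is -29.6 kcal/mol at B3LYP/def2-SVP, -30.4 kcal/mol at B3LYP-D3(BJ)/def2-SVP: the reaction energy shifts by -0.8 kcal/mol. In this class, with 134 steps counted, the shift has a median of -0.9 kcal/mol, eight of ten from -1.0 kcal/mol to -0.5 kcal/mol; this step, one of those counted, lies inside that span. For a further step in this class, the class's rule gives that step's reaction energy at B3LYP-D3(BJ)/def2-SVP as the one at B3LYP/def2-SVP less 0.9 kcal/mol, give or take 0.4 kcal/mol, as far as that span reaches from the median; the margin is on the shift between the two levels alone, not on how accurate either level is. Applied to this step, the rule turns -29.6 kcal/mol into -30.5 kcal/mol (less 0.9 kcal/mol), against -30.4 kcal/mol at B3LYP-D3(BJ)/def2-SVP, 0.1 kcal/mol away, inside the margin. This step's reaction energy is better taken from ωB97M-V/def2-TZVP, which on the same geometries gives -39.0 kcal/mol.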